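The bonds to be made and broken stand in the labelled reaction `C[C:6]#[N:8].C=C[C:4](C)([NH2:1])[CH3:2]>>C[C:6](=[NH:8])[CH3:2].[H]/[N:1]=[C:4](\C)C=C`: C6-C2 and N8-H1 form, C2-C4 and H1-N1 break. Two molecules go in and two come out. The methyl carbon C2 moves from C4 to the cyano carbon C6, and H1 moves from N1 to N8. C4-N1 rises to a double bond, and C6-N8, drawn triple on the left, is drawn double on the right. C4 keeps its vinyl group and its other methyl group, N1 keeps its other hydrogen, and C6 ends up with two methyl groups.

What structure lies between the two sides? The calculation locates one saddle point for the step, and at that saddle point C6, C2, C4, N1, H1 and N8 form a ring of six atoms. This saddle point and the minima on both sides were optimised at B3LYP-D3(BJ)/def2-SVP; each further level below is a single point on those geometries.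

How high does the saddle point lie, and what does the step cost from one side to the other? The level is B3LYP-D3(BJ)/def2-SVP in the gas phase and the energies are given in electronic energy, unless something else is named; a barrier is counted from the separated molecules. The calculation gives a barrier of 64.5 kcal/mol in electronic energy above the separated molecules at B3LYP-D3(BJ)/def2-SVP in the gas phase. For the step as a whole there is a reaction energy of 4.5 kcal/mol in electronic energy between the separate, relaxed molecules of the two sides at B3LYP-D3(BJ)/def2-SVP in the gas phase.

What becomes of these two figures at another level? Take M06-2X/def2-TZVP next. The single points yield a barrier of 76.9 kcal/mol in electronic energy above the separated molecules at M06-2X/def2-TZVP//B3LYP-D3(BJ)/def2-SVP in the gas phase. The two sides are separated by a reaction energy of 9.3 kcal/mol in electronic energy between the separate, relaxed molecules of the two sides at M06-2X/def2-TZVP//B3LYP-D3(BJ)/def2-SVP in the gas phase. Set against B3LYP-D3(BJ)/def2-SVP, M06-2X/def2-TZVP//B3LYP-D3(BJ)/def2-SVP raises the barrier, counted from the separated molecules, by 12.4 kcal/mol, both in electronic energy in the gas phase.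

The same two questions go to the last of the single points. The saddle point now stands at a barrier of 77.9 kcal/mol in electronic energy above the separated molecules at ωB97M-V/def2-TZVP//B3LYP-D3(BJ)/def2-SVP in the gas phase. For the two sides, the single points yield a reaction energy of 8.1 kcal/mol in electronic energy between the separate, relaxed molecules of the two sides at ωB97M-V/def2-TZVP//B3LYP-D3(BJ)/def2-SVP in the gas phase. Set against B3LYP-D3(BJ)/def2-SVP, ωB97M-V/def2-TZVP//B3LYP-D3(BJ)/def2-SVP raises the barrier, counted from the separated molecules, by 13.4 kcal/mol, both in electronic energy in the gas phase.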